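Which bonds are made and broken in the step `CC/[C:4](=[CH:5]/C)[O:7][B:1](C)C.[CH2:8]=[O:6]>>CC[C:4]([C@@H:5](C)[CH2:8][O:6][B:1](C)C)=[O:7]`, and what stands on its two sides?

C5-C8 and B1-O6 have to be made, and O7-B1 has to be broken. As drawn, from left to right, this step is an aldol addition of a boron enolate to an aldehyde over a ring of six in which boron passes from the enolate's oxygen to the aldehyde's.

On the left stands the enolate, in which C4 and C5 are joined by a double bond. C4 bears an ethyl group and O7, and C5 bears one hydrogen and a methyl group. O7 links C4 to B1, and B1 carries two methyl groups. Beside the enolate stands formaldehyde, with C8 and O6 joined by a double bond and two hydrogens on C8.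

On the right stands a single molecule, a ketone with C4 as its carbonyl carbon. C4-O7 rises to a double bond, C5-C4 drops to a single bond, and O6-C8 drops to a single bond. C5 now bears four different groups: a hydrogen, a methyl group, C4 and C8. The product is drawn as one stereoisomer at C5. C8 is a methylene group between C5 and O6, and B1, with its two methyl groups, ends the chain at O6.

By reaction energy is meant the difference between the separate, relaxed molecules of the two sides; both levels are run on one set of geometries, from B3LYP-D3(BJ)/def2-SVP; all energies are electronic energies in the gas phase. The reaction energy of this step is -33.8 kcal/mol at M06-2X/def2-TZVP, -34.6 kcal/mol at ωB97M-V/def2-TZVP, a shift of -0.8 kcal/mol. Among the 54 steps counted for this class, the same change of level shifts the reaction energy by -0.7 kcal/mol in the median, by -1.0 kcal/mol to -0.2 kcal/mol in eight of ten; this step, one of those counted, lies inside that span. For a further step of this class, the class's rule gives its reaction energy at ωB97M-V/def2-TZVP as the one at M06-2X/def2-TZVP less 0.7 kcal/mol; the margin is 0.5 kcal/mol, that span's farthest reach from its median; what the margin covers is the shift's spread among the counted steps, not the error of either level. Applied to this step, the rule turns -33.8 kcal/mol into -34.5 kcal/mol (less 0.7 kcal/mol); the value computed at ωB97M-V/def2-TZVP is -34.6 kcal/mol; the difference, 0.1 kcal/mol, is inside the margin.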